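On the left of `C/[N:8]=[C:9](\c1ccc(Br)cc1)[O:2][C:4](C)=O>>C[N:8]([C:9](c1ccc(Br)cc1)=[O:2])[C:4](C)=O`, N8 carries a methyl group, C9 carries a para-bromophenyl ring, and O2 bridges C9 and C4, the carbonyl carbon of an acetyl group. As drawn, from left to right, this step is a Mumm rearrangement.

The reactant is an open-chain isoimide. Its N8 has two carbon neighbours, the methyl carbon and C9, and shares a double bond with C9. Its C9 has three neighbours: N8, O2 and the ipso carbon of the aryl ring. Its O2 stands between two carbons, each joined by a single bond. The product is an imide, in which N8 has three carbon neighbours: the methyl carbon, C9 and C4. Each of the two carbonyl carbons is bonded directly to N8, and the two carbonyl groups flank that nitrogen. The new bond is N8-C4, which forms at the acetyl carbon. O2-C4 breaks, leaving O2 bonded to C9 alone. C9-O2 rises to a double bond, and C9-N8 drops to a single bond. In the product, C9 is the carbonyl carbon of an aroyl group, and C4 is the carbonyl carbon of an acetyl group on nitrogen.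

By reaction energy is meant the difference between the reactant and the product, each at its lowest located minimum; electronic energies in the gas phase are used throughout; only the level of the energy changes: the geometries are those of B3LYP-D3(BJ)/def2-SVP. This step's reaction energy reads -18.8 kcal/mol at B3LYP-D3(BJ)/def2-SVP and -15.9 kcal/mol at ωB97M-V/def2-TZVP; the shift is +2.9 kcal/mol. Within the class, over 147 counted steps, the shift has its median at +2.3 kcal/mol; +1.5 kcal/mol to +3.1 kcal/mol holds eight of ten; among those counted, this step lies inside that span. For a further step of this class, the reaction energy at ωB97M-V/def2-TZVP is estimated as the one at B3LYP-D3(BJ)/def2-SVP plus 2.3 kcal/mol, give or take 0.8 kcal/mol, that span's farthest reach from its median; the margin tells how well the one level can stand in for the other in this class, not how accurate either is. On this step: -18.8 kcal/mol plus 2.3 kcal/mol gives -16.5 kcal/mol; the calculation at ωB97M-V/def2-TZVP has -15.9 kcal/mol, 0.6 kcal/mol away, inside the margin.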